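Here is what the forecaster saw: `CC(=O)[N-:3]/[N+:8](C)=[N:1]/C(F)F.Br[C:4]#[CH:9]>>CC(=O)[N:3]1[N:8](C)[N:1](C(F)F)[C:4](Br)=[CH:9]1`. The forecaster thought that this would be a three-nitrogen dipole meeting a two-carbon unit, with both new bonds forming in one transition state.

The step drawn here, read from left to right, is a 1,3-dipolar cycloaddition of an azimine to an alkyne. Partner A is `CC(=O)[N-:3]/[N+:8](C)=[N:1]/C(F)F`, which bears N1, N3 and N8, and partner B is `[CH:9]#[C:4]Br`, which bears C4 and C9.

I read the drawing before anything else. N3 carries the acetyl group and the formal negative charge. N8 carries the methyl group and the formal positive charge. N1 carries the difluoromethyl group. C4 carries the bromine, and C9 carries the hydrogen. N1-C4 and N3-C9 form, and a ring of five atoms closes. N1-N8 drops to a single bond. The triple bond between C4 and C9 becomes a double bond in the ring. That is my inventory, and I commit to it.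

Now I follow the forecaster's line. The forecaster reasoned that the two nitrogen ends would differ. It reasoned that N3 would be the nucleophilic end. The forecaster expected the acetyl group to spread that charge onto the carbonyl oxygen and leave that role in place. The forecaster judged N1 to be the poorer nucleophile, with its difluoromethyl group. The forecaster thought that the bromine on C4 would polarize the triple bond and leave C9 as the more electrophilic site. N3-C9 should therefore be noticeably shorter than N1-C4 at the transition state. Both forming bonds should remain long, so the forecaster expected an early transition state. The forecaster argued that the acetyl group and the three nitrogens would stabilize the dipole. It assumed an alkyne with limited activation. The forecaster reasoned that two molecules combining would lose translational and rotational freedom, and it expected that loss to add to the free energy barrier.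

I start with the geometry. The optimised saddle point has N3-C9 measuring 2.13 Å at the transition state. The forecast of 2.15 Å for N3-C9 came out 0.02 Å too long, which counts as a hit. On the other new bond, the same structure shows N1-C4 measuring 2.26 Å. The forecast of 2.45 Å for N1-C4 came out 0.19 Å too long. I want a yardstick for both distances. The closed ring has N3-C9 measuring 1.40 Å at the product end of the path, with N1-C4 measuring 1.43 Å.

Distances alone leave me short of an answer, so I turn to the bonding. Bond orders are Wiberg bond orders in the IAO basis and charges are IAO charges, at B3LYP-D3(BJ)/def2-SVP. The new contacts carry an N1-C4 bond order of 0.27 at the transition state and an N3-C9 bond order of 0.32. In the old framework I read a C4-C9 bond order of 2.47, an N1-N8 bond order of 1.35 and an N3-N8 bond order of 1.29. N1-C4 has made 26% of its change in bond order, and N3-C9 has made 29% of its change in bond order. On average the two forming bonds stand at 27% of their change in bond order. The blind forecast that the transition state would be early holds: the transition state is early. At the transition state, N3-C9 and N1-C4 are about equally far along.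

Now I need the energy. The level is ωB97M-V/def2-TZVP//B3LYP-D3(BJ)/def2-SVP in the gas phase and the energies are given in free energy (harmonic, 1 atm), unless something else is named; a barrier is counted from the separated molecules. I split the electronic climb into its parts. The 5.8 kcal/mol of electronic energy to distort partner A, the 11.6 kcal/mol of electronic energy to distort partner B and the electronic interaction energy of -9.9 kcal/mol between them add up to the barrier of 7.5 kcal/mol in electronic energy above the separated molecules at B3LYP-D3(BJ)/def2-SVP in the gas phase. Then I look at the frontier orbitals of the two molecules. The gap from the HOMO of partner A to the LUMO of partner B at B3LYP-D3(BJ)/def2-SVP, 7.2 eV, is larger than the gap from the HOMO of partner B to the LUMO of partner A at B3LYP-D3(BJ)/def2-SVP, 4.6 eV.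

One question about the whole step comes next. From one side of the reaction to the other, the calculation has a -57.9 kcal/mol reaction energy in free energy (harmonic, 1 atm) between the separate, relaxed molecules of the two sides at ωB97M-V/def2-TZVP//B3LYP-D3(BJ)/def2-SVP in the gas phase.

Last comes the height of the pass itself. The computed climb comes out as a barrier of 26.7 kcal/mol in free energy (harmonic, 1 atm) above the separated molecules at ωB97M-V/def2-TZVP//B3LYP-D3(BJ)/def2-SVP in the gas phase. The blind forecast of 28.0 kcal/mol for the barrier in free energy (harmonic, 1 atm) above the separated molecules at ωB97M-V/def2-TZVP//B3LYP-D3(BJ)/def2-SVP in the gas phase came out 1.3 kcal/mol too high, which counts as a hit.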